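I look at `C[C:8]#[CH:6].N/[N:7]=[CH:4]\[CH3:5]>>C[C:8](=[CH2:6])[N:7](N)[CH:4]=[CH2:5]` and list what has to happen. N7-C8 forms. C6-H5 forms. C5-H5 breaks. That makes two new bonds and one lost, with H5 passing from C5 to C6. Three other bonds change their order. C4-C5 rises to a double bond. N7-C4 drops to a single bond. C8-C6 drops to a double bond. That list stands, and I trace the atoms around: H5, C5, C4, N7, C8, C6, and back to H5. At the saddle point the reacting atoms form a ring of six atoms.

The saddle point and the minima on both sides were optimised at B3LYP-D3(BJ)/def2-SVP. Every other level I use is a single point on those structures. That leaves me three questions. How high is this saddle point above the two separated molecules at the level of its own geometry? What do the other two levels give for it? How far does each of them stand from that opening number?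

I fix the convention now. What follows is electronic energy at B3LYP-D3(BJ)/def2-SVP in the gas phase wherever nothing else is named, with each barrier counted from the separated molecules.

I take the opening question. The calculation gives the step a barrier in electronic energy above the separated molecules at B3LYP-D3(BJ)/def2-SVP in the gas phase that comes to 35.9 kcal/mol. I write that down as my reference.

Now the second question, one name at a time. I record for this step a barrier in electronic energy above the separated molecules at M06-2X/def2-TZVP//B3LYP-D3(BJ)/def2-SVP in the gas phase that comes to 44.5 kcal/mol. Then the other single point: the step has a barrier in electronic energy above the separated molecules at ωB97M-V/def2-TZVP//B3LYP-D3(BJ)/def2-SVP in the gas phase that comes to 45.0 kcal/mol.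

Third question, same sequence. In electronic energy in the gas phase, the change from B3LYP-D3(BJ)/def2-SVP to M06-2X/def2-TZVP//B3LYP-D3(BJ)/def2-SVP raises the barrier, counted from the separated molecules, by 8.6 kcal/mol. And for the remaining one, in electronic energy in the gas phase, the change from B3LYP-D3(BJ)/def2-SVP to ωB97M-V/def2-TZVP//B3LYP-D3(BJ)/def2-SVP raises the barrier, counted from the separated molecules, by 9.1 kcal/mol.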